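Seeing the two structures, the forecaster reasoned that the two ends of the triple bond should behave differently. The step as drawn is `C1C[N+:7]([O-:1])=[CH:4]C1.C1COC([C:6]#[CH:3])O1>>C1C[N:7]2[O:1][C:6](C3OCCO3)=[CH:3][C@H:4]2C1`. The step drawn here, read from left to right, is a 1,3-dipolar cycloaddition of a nitrone to an alkyne. Partner A is `[O-:1][N+:7]1=[CH:4]CCC1`, which bears O1, C4 and N7, and partner B is `[CH:3]#[C:6]C1OCCO1`, which bears C3 and C6.

In partner A the five-membered ring holds N7, which is doubly bonded to C4 and singly bonded to O1. N7 carries the formal plus charge and O1 the formal minus charge. The other ring atoms of partner A are three methylene groups. In partner B the triple bond runs between C3 and C6; C3 carries a hydrogen, and C6 carries a five-membered ring with two oxygens. Two bonds form, C4-C3 and O1-C6. C4-N7 drops to a single bond, and C3-C6 ends as a double bond. The atoms O1, N7, C4, C3 and C6 end up in one new ring, and C4 is a stereocentre in the product as drawn.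

The forecaster reasoned that C3 would be the exposed and electrophilic end of the triple bond. It argued that the ring on C6 would draw electron density away through its two oxygens and would shield C6. The forecaster mistook C4 for the nucleophilic end, which in a nitrone is the oxygen, and so it expected C4 to reach toward C3. O1 should close onto C6 from a greater distance. The forecaster judged that the difference between the two bonds would be moderate, since the ring on C6 would be a weak acceptor, which it mistook for a conjugating one; the ring is attached through a saturated carbon and withdraws inductively.

The forecaster argued that bending a linear triple bond should cost more energy than bending a double bond. It reasoned that the cyclic nitrone would carry little conformational penalty, and it expected only a weak electronic push from the ring on C6. It guessed a barrier from these points, counted from the complex of the two molecules. It guessed a length for each forming bond from the same reasoning. The transition state should be central, neither very early nor close to the product.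

Now the calculation. Energies are given in free energy (low modes after Grimme, 1 atm) at M06-2X/def2-TZVP//B3LYP-D3(BJ)/def2-SVP in the gas phase and a barrier is counted from the complex of the two partners, unless something else is named. The frontier orbitals of the two molecules are the place to start. The gap from the HOMO of partner A to the LUMO of partner B at B3LYP-D3(BJ)/def2-SVP, 6.4 eV, is smaller than the gap from the HOMO of partner B to the LUMO of partner A at B3LYP-D3(BJ)/def2-SVP, 6.9 eV.

For the addition itself the calculation gives a barrier of 19.8 kcal/mol above the complex of the two partners, in free energy (low modes after Grimme, 1 atm) at M06-2X/def2-TZVP//B3LYP-D3(BJ)/def2-SVP in the gas phase. The blind forecast of 22.5 kcal/mol for the barrier in free energy (low modes after Grimme, 1 atm) above the complex of the two partners at M06-2X/def2-TZVP//B3LYP-D3(BJ)/def2-SVP in the gas phase proved 2.7 kcal/mol too high. Once the ring has closed, the step has a reaction energy that comes to -38.0 kcal/mol between the minima at the two ends of the path, in free energy (low modes after Grimme, 1 atm) at M06-2X/def2-TZVP//B3LYP-D3(BJ)/def2-SVP in the gas phase. Along the path the bonds change in one stage.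

Next come the distances between the atoms that bond. The optimised structure has C4-C3 at 2.20 Å at the transition state. The forecast of 2.20 Å for C4-C3 proved exactly right, which counts as a hit. At the oxygen end of the ring it has O1-C6 at 2.10 Å. The forecast of 2.38 Å for O1-C6 proved 0.28 Å too long. The finished ring has C4-C3 at 1.51 Å at the product end of the path and O1-C6 at 1.36 Å.

By bond order is meant the Wiberg bond order in the IAO basis, by charge the IAO charge, at B3LYP-D3(BJ)/def2-SVP. The bond order of C4-C3 at the transition state, 0.34, and that of O1-C6, 0.30, are about the same. Among the bonds already present in the two molecules, the calculation has a C4-N7 bond order of 1.36 at the transition state, a C3-C6 bond order of 2.50 and an O1-N7 bond order of 1.24. Charge moves between the molecules as well: partner A has given up 0.07 e of charge at the transition state, and partner B has taken up 0.07 e of charge at the transition state. The oxygen has a charge of -0.52 e on O1 at the reactant end of the path and a charge of -0.42 e on O1 at the transition state. The carbon it attacks has a charge of -0.06 e on C6 at the reactant end of the path and a charge of -0.01 e on C6 at the transition state.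

That leaves the question of how far the new bonds have come. C4-C3 has made 34% of its change in bond order, and O1-C6 has made 29% of its change in bond order. The two forming bonds have made 31% of their change in bond order on average. The blind forecast that the transition state would be central does not hold: the saddle point is early.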